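`COC(=O)[C:3]1=[CH:8][CH:5]=[CH:4][CH2:6][S:2]1>>COC(=O)[C:3](/[CH:8]=[CH:5]\[CH:4]=[CH2:6])=[S:2]`

`C[Si](C)(C)[C:3]1=[CH:8][CH:5]=[CH:4][CH2:6][S:2]1>>C[Si](C)(C)[C:3](/[CH:8]=[CH:5]\[CH:4]=[CH2:6])=[S:2]`

The two reactions shown share their class: either one, taken from left to right as drawn, is a six-electron ring opening of a 2H-thiopyran, in which the bond from sulfur to the saturated ring carbon breaks, to an open-chain thiocarbonyl compound with a cis middle double bond.

Both reactions share one reacting skeleton, made up of sulfur S2 and five labelled carbons. The left-hand side of the methoxycarbonyl member and of the trimethylsilyl member is a six-membered ring containing one sulfur atom. In that ring, S2 is bonded to C3 and to the saturated carbon C6. The right-hand side of each is an open chain that runs from the thiocarbonyl sulfur S2 through C3, C8, C5 and C4 to a methylene end at C6. S2-C6 breaks, so the ring is gone. S2-C3 rises to a double bond, and C5-C8 and C6-C4 each rise to a double bond as well. C8-C3 and C4-C5 each drop to a single bond. The one group that is changed stands on C3: a methoxycarbonyl group, joined through its carbonyl carbon, in the methoxycarbonyl member, and a trimethylsilyl group, joined through its silicon atom, in the trimethylsilyl member. On the left-hand side, C3 is the ring carbon between S2 and C8; on the right-hand side, it is the thiocarbonyl carbon. On each side, the group sits directly on an atom whose bonds change.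

Lower means further towards the negative; at 1.0 kcal/mol or less apart, two reaction energies are too close to call; right-hand side less left-hand side, taken between the reactant and the product, each at its lowest located minimum: that is either member's reaction energy; neither the level nor the medium changes: each number is a reaction energy at B3LYP-D3(BJ)/def2-SVP in the gas phase; reactants and products keep the structures optimised at B3LYP-D3(BJ)/def2-SVP, where their harmonic frequencies are computed as well; the conditions behind a free energy are an ideal gas at 1 atm for each molecule, and 298.15 K. The reaction energies in electronic energy are 19.2 kcal/mol (the methoxycarbonyl member) and 17.7 kcal/mol (the trimethylsilyl member), so that the trimethylsilyl member lies 1.5 kcal/mol lower. For the reaction energy in free energy the calculation returns 16.5 kcal/mol for the methoxycarbonyl member and 15.0 kcal/mol for the trimethylsilyl member: the trimethylsilyl member is lower in reaction energy by 1.5 kcal/mol. On paper, the trimethylsilyl member's reaction forwards and the methoxycarbonyl member's backwards add up to an exchange, whose energy is the trimethylsilyl member's reaction energy less the methoxycarbonyl member's. On going from electronic energy to free energy the reaction energy of the methoxycarbonyl member shifts by -2.7 kcal/mol, the one of the trimethylsilyl member by -2.7 kcal/mol; the difference is -1.5 kcal/mol both times: unchanged to the tenth. Within the class (222 counted pairs from 205 reactions), the median shift of a reaction energy is 2.8 kcal/mol in size, the median change of a difference 0.3 kcal/mol; eight in ten differences change by 0.6 kcal/mol or less; 181 pairs can be ranked in electronic energy, and in free energy the ranking is unchanged in 171, reversed in none and lost, as too close, in 10; that count includes this pair. In the case of one more pair from this class, the difference in electronic energy is kept as the estimate in free energy, with 0.6 kcal/mol either way covering eight cases out of ten; the ranking is kept in 171 of 181 ranked pairs; the 0.3 kcal/mol of a difference compares with 2.8 kcal/mol for a reaction energy on its own: at least double; the accuracy of the harmonic treatment is not what these counts test. The rule holds exactly here: the difference is the same to the tenth at both settings; in electronic energy as in free energy, the lower reaction energy belongs to the trimethylsilyl member.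

How often such an estimate holds was counted on some computed cases of the class; for further cases it may hold less often.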